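A: The forecaster saw only this: `C[N:3](CCCc1ccccc1)[C@H]1C[C@@H](c2c(CC1)cccc2)O.[CH2:9](c1ccc(cc1)F)[Br:6]>>C[N@+:3](CCCc1ccccc1)([C@@H]1CCc2ccccc2[C@@H](O)C1)[CH2:9]c1ccc(F)cc1.[Br-:6]`. It thought at once of the lone pair on N3 attacking C9 from the back, with bromide leaving on the opposite side.

B: The step is a substitution of halide by a tertiary amine. As drawn, N3-C9 forms and C9-Br6 breaks, and the two neutral reactants give a positively charged nitrogen beside a bromide anion. What does N3 carry?

A: N3 bears a methyl group, a propyl chain ending in a phenyl ring, and a carbon of a seven-membered ring. That ring also holds the hydroxyl group. On the other partner, C9 stands on a ring with fluorine para to it.

B: What did the forecaster make of the barrier?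

A: It reasoned that nothing around the two partners would ease the growing separation of charge. It expected that to push the barrier up.

B: Anything pulling the other way?

A: The forecaster thought the benzylic position would help. It reasoned that the ring would conjugate with C9 in the transition structure. It judged that the para fluorine would have little net effect. The forecaster expected a good nucleophile in N3. It also expected the three groups there to raise the barrier somewhat.

B: And the hydroxyl group?

A: The forecaster reasoned that it might reach toward the departing bromide and steady the developing anion. It also assumed that the reactants could hold favourable contacts of their own.

B: What about the transition state?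

A: The forecaster expected C9-Br6 to be stretched beyond its normal length. It expected N3-C9 to stay longer than its final length, held out by those three groups.

B: Now the calculation. What stands behind its numbers?

A: Behind energies and structures stands the neural network potential OrbMol v2. The scale is gas-phase free energy (low modes treated after Grimme, 1 atm and 298 K), from the complex of the two partners, if nothing else is said.

B: How high is the climb?

A: The calculation yields a 26.8 kcal/mol barrier. The blind forecast of 19.0 kcal/mol for the barrier proved 7.8 kcal/mol too low. The path was followed from one initial conformer.

B: What do the two bonds show at the saddle point?

A: Wiberg bond orders and charges are those of GFN2-xTB. The computed structure has a bond order of 0.34 for N3-C9 in the transition state and a bond order of 0.45 for C9-Br6.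

B: And the distances, for the bond to nitrogen?

A: Next comes an N3-C9 distance of 1.54 Å at the path's product end, beside N3-C9 at 2.02 Å in the transition structure. The guess of 2.12 Å for N3-C9 turned out 0.10 Å too long.

B: And the bond to bromine?

A: Here the optimised structures have C9-Br6 at 1.97 Å at the path's start, beside C9-Br6 measuring 2.58 Å at the saddle point. The guess of 2.50 Å for C9-Br6 turned out 0.08 Å too short. The potential imitates ωB97M-V in def2-TZVPD.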